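Notes to self on the ring opening `C[C:2]1=[C:3]=[C:9]=[N:7][N:4]1C>>C[C:2]#[C:3][C-:9]=[N+:7]=[N:4]C`. Start with what the drawing shows. The reactant `C[C:2]1=[C:3]=[C:9]=[N:7][N:4]1C` is a five-membered ring made of C2, C3, C9, N7 and N4. C2 carries a methyl group and N4 carries a methyl group; these two atoms are neighbours in the ring. C3 and C9 bear no substituent at all, and as drawn each of them has a double bond on either side. N7 is doubly bonded to C9 and singly bonded to N4. The product `C[C:2]#[C:3][C-:9]=[N+:7]=[N:4]C` is an open chain: a triple bond between C2 and C3, a formal negative charge on C9, a formal positive charge on N7, and N4 at the chain end with its methyl group. Only one bond is cut, N4-C2 breaks. The other four ring bonds stay, and all but C9-N7 are redrawn with other orders.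

What would one expect from the drawing alone? The forecaster reasoned that cumulated double bonds in a small ring could not become linear. It reasoned that the reactant should therefore sit at a raised energy. The forecaster concluded that the barrier should be small, since stretching the one bond would let the chain straighten at once. It expected the saddle point to come close to the reactant end, that is an early transition state, since the forecaster pictured the cleavage as strongly energy-releasing. The forecaster thought that the bond would break and the chain would relax in a single continuous motion, so that the path would have one stage.

Now along the path. Conventions: what follows is electronic energy at B3LYP-D3(BJ)/def2-SVP in the gas phase wherever nothing else is named, with each barrier counted from the minimum at the reactant end of the path. Also, by bond order is meant the Wiberg bond order in the IAO basis. The thing to watch throughout is the distance between the two methyl-bearing atoms. Looking at the ring on the way up, 26% into the stretch of the path in which the bonds change, the electronic energy at B3LYP-D3(BJ)/def2-SVP in the gas phase stands at 18.0 kcal/mol above the minimum at the reactant end of the path; N4-C2 is 1.66 Å long (bond order 0.98). Next question: where is the top? On the computed path the transition state comes at 68% of the stretch of the path in which the bonds change. The climb comes out as a 29.8 kcal/mol barrier in electronic energy above the minimum at the reactant end of the path at B3LYP-D3(BJ)/def2-SVP in the gas phase. A single-point check on the same geometries yields a 34.7 kcal/mol barrier in electronic energy above the minimum at the reactant end of the path at ωB97M-V/def2-TZVP//B3LYP-D3(BJ)/def2-SVP in the gas phase. Then a look at the same bond on the product side of the top, where 74% into the stretch of the path in which the bonds change, the electronic energy at B3LYP-D3(BJ)/def2-SVP in the gas phase stands at 29.7 kcal/mol above the minimum at the reactant end of the path; N4-C2 is 2.08 Å long (bond order 0.41).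

How does all this compare with the blind reasoning? On the height, the blind forecast of 8.0 kcal/mol for the barrier in electronic energy above the minimum at the reactant end of the path at B3LYP-D3(BJ)/def2-SVP in the gas phase came out 21.8 kcal/mol too low. The blind forecast that the transition state would be early does not hold: judged by how far the bond changes have come, the transition state is late. As for the form of the path, the forecast that the path would run in one stage holds: the path runs in one stage.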